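`O=c1o[c:7](C(F)(F)F)[cH:1][cH:2][cH:3]1.FC(F)(F)[C:4]#[CH:6]`

A trifluoromethyl group sits on C7 of the ring in `O=c1o[c:7](C(F)(F)F)[cH:1][cH:2][cH:3]1`, right beside the ring oxygen, and another sits on C4 of the alkyne `FC(F)(F)[C:4]#[CH:6]`; the product side is `O=C1O[C@:7]2(C(F)(F)F)[CH:1]=[CH:2][C@H:3]1[C:4](C(F)(F)F)=[CH:6]2`. The step drawn here, read from left to right, is a Diels-Alder reaction of a 2-pyrone with an alkyne.

The pyrone is a six-membered ring of five carbons and one oxygen, with a carbonyl carbon between that oxygen and C3. C3 carries one hydrogen and is bonded to the carbonyl carbon and to C2, while C7 is bonded to the ring oxygen, the trifluoromethyl carbon and C1. The alkyne is terminal: C6 carries a hydrogen, and C4 carries the trifluoromethyl group. The product is a bicyclic lactone with two trifluoromethyl groups. Two bonds form, C3-C4 and C7-C6, and no bond breaks. The alkyne carbon with the trifluoromethyl group, C4, is the partner of C3, and the alkyne carbon with the hydrogen, C6, is the partner of C7. C3 and C7 are the bridgeheads, and three bridges run between them: the oxygen and carbonyl carbon of the lactone, the C2-C1 double bond, and the C4-C6 double bond. Written with localised double bonds, the pyrone has them at C1-C7 and C3-C2. C1-C7 and C3-C2 each drop to a single bond, and C2-C1 rises to a double bond. C4-C6, a triple bond in the alkyne, is a double bond in the product. In the product C7 carries no hydrogen, and C3 and C6 each carry one.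

Each reaction energy is taken between the separate, relaxed molecules of the two sides; electronic energies in the gas phase are used throughout; both levels are run on one set of geometries, from B3LYP-D3(BJ)/def2-SVP. At B3LYP-D3(BJ)/def2-SVP this step's reaction energy is -45.1 kcal/mol; at ωB97M-V/def2-TZVP it is -47.4 kcal/mol; that is a shift of -2.3 kcal/mol. Within the class, over 389 counted steps, the median shift is -2.1 kcal/mol and eight of ten fall between -3.2 kcal/mol and -1.2 kcal/mol; among those counted, this step lies inside that span. For a further step of this class, the class's rule gives that step's reaction energy at ωB97M-V/def2-TZVP as the one at B3LYP-D3(BJ)/def2-SVP less 2.1 kcal/mol, allowing 1.1 kcal/mol, as far as that span reaches from the median; what the margin covers is the shift's spread among the counted steps, not the error of either level. On this step: -45.1 kcal/mol less 2.1 kcal/mol gives -47.2 kcal/mol; the calculation at ωB97M-V/def2-TZVP has -47.4 kcal/mol, 0.2 kcal/mol away, inside the margin.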